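The bonds to be broken and made carry their atom labels in the reaction as drawn: `CO[C:7]1=[C:4](C)[O:6][C:10](=[O:5])[C:2]1=[O:1]>>CO[C:7]([C:4](C)=[O:6])=[C:2]=[O:1].[C-:10]#[O+:5]`. The step drawn here, read from left to right, is a loss of carbon monoxide from a furan-2,3-dione to an alpha-oxoketene. The reactant `CO[C:7]1=[C:4](C)[O:6][C:10](=[O:5])[C:2]1=[O:1]` is built on a five-membered ring of four carbons and one oxygen. Going round that ring, O6 is joined to C10, C10 to C2, C2 to C7, C7 to C4, and C4 back to O6. C10 carries O5 outside the ring as a carbonyl group, and C2 carries O1 as a second carbonyl group, so the two carbonyl carbons are directly bonded to each other. C10 also holds the ring oxygen O6, which gives that carbon two oxygens. C7 and C4 are joined by the one carbon-carbon double bond of the ring. C7 bears a methoxy group and stands next to the carbonyl carbon C2. C4 bears a methyl group and stands next to the ring oxygen O6.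

Two bonds break, O6-C10 and C10-C2. Both are single bonds to C10, so C10 leaves the ring with O5 as carbon monoxide, `[C-:10]#[O+:5]`, and the other four ring atoms open into a chain. One molecule thus gives two. No bond forms between atoms that were unconnected: each bond of the products already joins the same two atoms in the reactant. C10-O5 is a double bond in the ring carbonyl group and a triple bond in carbon monoxide. O6-C4 rises to a double bond, which makes C4, its methyl group and O6 an acetyl group. C7-C4 drops to a single bond. C2-C7 rises to a double bond. The drawn carbon-carbon double bond therefore stands at C7-C4 in the reactant and at C2-C7 in the product. C2-O1 is drawn as a double bond on both sides of the arrow. In the product `CO[C:7](=[C:2]=[O:1])[C:4](C)=[O:6]`, C2 is the central carbon of the ketene unit, and C7 is the substituted end of that unit, holding the methoxy group and the acetyl group. The methoxy group stays on C7 and the methyl group stays on C4 throughout.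

Counted from the minimum at the reactant end of the path, the energies are electronic, at B3LYP-D3(BJ)/def2-SVP in the gas phase; how far a bond has come is measured by the share made of its change in Wiberg bond order from end to end of the path. The step has a barrier of 33.2 kcal/mol and a reaction energy of +26.0 kcal/mol. The saddle point has O6-C10 at 2.17 Å (bond order 0.20) and C10-C2 at 2.16 Å (bond order 0.30). The 158 steps of its class, computed alike, have a median of 69% for how far the two breaking bonds have come at the saddle point, and eight of ten lie between 65% and 74%; here it is 74% on the mean: this step lies at the upper edge of that span, within a point of its end. Halved at the median of their reaction energies, +18.8 kcal/mol, these steps show a median of 67% at the saddle points of the less uphill half and of 72% in the other half: in this class the bonds have come less far at the saddle points of the less uphill steps; this step is of the more uphill half. Three classes, computed alike and ordered by their median reaction energies, each with that median and, behind it, the median of how far the bonds have come at its saddle points: a 1,3-dipolar cycloaddition of a sulfine (a thiocarbonyl oxide) to an alkyne, 405 steps: -57.5 kcal/mol, 30%; a [2+2] cycloaddition of two ketenes to a 4-alkylidene beta-lactone (the diketene type), 251 steps: -30.8 kcal/mol, 33%; this step's class, 158 steps: +18.8 kcal/mol, 69%. Of every 100 steps of this step's class 78 have the bond in O6-C10's place further along at the saddle point, 0 the one in C10-C2's place, and in 22 the two are level or no call can be made; in this step O6-C10 is the further along. Within 5 points of the median of this step's class: there lie eight of ten or more of its steps, and so much a next step of the class has to allow for; less far the less uphill that next step is. At the more reliable ωB97M-V/def2-TZVP the median reaction energy for the 1,3-dipolar cycloaddition of a sulfine to an alkyne would be about -50 kcal/mol in place of -57.5 kcal/mol.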